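`C[B@@H-:5](c1ccccc1F)[N+:2](C)=[CH2:6]`

Look at the boron. B5 carries a methyl group, a phenyl ring with a fluorine on a carbon ortho to the boron, and one hydrogen, H5. It is also tied to N2 and bears a formal minus charge. N2 carries a methyl group and the methylene end C6, joined to it by a double bond, and it has the formal plus charge. The hydrogen on boron and the methylene carbon therefore stand in the same molecule, with N2 between B5 and C6.

The reaction as drawn is `C[B@@H-:5](c1ccccc1F)[N+:2](C)=[CH2:6]>>C[B:5](c1ccccc1F)[N:2](C)[CH3:6]`. In it, H5-C6 forms and B5-H5 breaks, and C6-N2 drops to a single bond. That leaves a methyl group on nitrogen where the methylene end stood, and a neutral boron. The step drawn here, read from left to right, is a hydride shift from boron to carbon in the Lewis adduct of a borane and an imine. The step starts from the Lewis adduct of the borane and the imine, and the B-N bond stays; the saddle point and the path are computed here for that adduct alone, in the gas phase.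

Anyone planning around this adduct has a few plain questions. How high is the saddle point above the adduct? Does that height change when the bare electronic energy gives way to the other kinds of energy? And where does the step end up?

Unless the sentence names something else, read every energy as electronic energy at ωB97M-V/def2-TZVP on geometries from B3LYP-D3(BJ)/def2-SVP in the gas phase and every barrier as measured from the reactant at its lowest located minimum. The climb from the adduct comes out as a barrier of 29.7 kcal/mol in electronic energy above the reactant at its lowest located minimum at ωB97M-V/def2-TZVP//B3LYP-D3(BJ)/def2-SVP in the gas phase. That is the starting point, and the other kinds of energy go on from it one at a time. The next rung is a barrier of 28.2 kcal/mol in electronic energy with zero-point energy above the reactant at its lowest located minimum at ωB97M-V/def2-TZVP//B3LYP-D3(BJ)/def2-SVP in the gas phase. Then comes a barrier of 28.0 kcal/mol in enthalpy above the reactant at its lowest located minimum at ωB97M-V/def2-TZVP//B3LYP-D3(BJ)/def2-SVP in the gas phase.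

The free energy of activation is the gap in free energy between the saddle point and the starting minimum, the quantity that goes into a rate constant. The harmonic treatment brings a barrier of 29.0 kcal/mol in free energy (harmonic, 1 atm) above the reactant at its lowest located minimum at ωB97M-V/def2-TZVP//B3LYP-D3(BJ)/def2-SVP in the gas phase. With the low modes handled separately, the calculation arrives at a barrier of 28.5 kcal/mol in free energy (low modes after Grimme, 1 atm) above the reactant at its lowest located minimum at ωB97M-V/def2-TZVP//B3LYP-D3(BJ)/def2-SVP in the gas phase. Changing the standard state brings us to a barrier of 29.0 kcal/mol in free energy (harmonic, 1 M) above the reactant at its lowest located minimum at ωB97M-V/def2-TZVP//B3LYP-D3(BJ)/def2-SVP in the gas phase. The same change on the low-mode treatment brings a barrier of 28.5 kcal/mol in free energy (low modes after Grimme, 1 M) above the reactant at its lowest located minimum at ωB97M-V/def2-TZVP//B3LYP-D3(BJ)/def2-SVP in the gas phase.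

Now to where the step leads. The step shows a reaction energy that comes to -32.0 kcal/mol in electronic energy between the minima at the two ends of the path at B3LYP-D3(BJ)/def2-SVP in the gas phase. It has a reaction energy that comes to -30.9 kcal/mol in electronic energy between the minima at the two ends of the path at ωB97M-V/def2-TZVP//B3LYP-D3(BJ)/def2-SVP in the gas phase.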